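Draw the partners and look at what sits on the atoms that will react. The nitrogen partner `C/[N+:7]([CH2-:4])=[CH:6]/C` has N7 bonded to a bare methylene end C4, to C6, which bears a methyl group, and to a methyl group of its own. The alkyne `C[C:8]#[C:9]C(F)(F)F` has a methyl group on C8 and a trifluoromethyl group on C9. Its counterpart `CO[C:9]#[C:8]C` keeps the methyl group on C8 and has a methoxy group on C9. The two reactions as drawn are `C/[N+:7]([CH2-:4])=[CH:6]/C.C[C:8]#[C:9]C(F)(F)F>>C[N:7]1[CH2:4][C:8](C)=[C:9](C(F)(F)F)[C@@H:6]1C` and `C/[N+:7]([CH2-:4])=[CH:6]/C.CO[C:9]#[C:8]C>>CO[C:9]1=[C:8](C)[CH2:4][N:7](C)[C@H:6]1C`. Two bonds form, C4-C8 and C6-C9, and a five-membered ring closes. The one change stands directly on C9, an atom that gains a bond.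

From the structures one would expect the nitrogen partner to act as the electron-rich side. Its barrier should then depend mainly on how willing the alkyne would be to accept electron density. The forecaster reasoned that the methoxy oxygen would push density into the triple bond and leave a poor acceptor. The forecaster expected a mismatch as well, with the oxygen on the carbon that would have to take charge from C6, but this premise is mistaken: in an alkynyl ether the oxygen-bearing carbon is the more electrophilic end of the triple bond. The forecaster thought that the trifluoromethyl group would lower the empty orbital of the triple bond and give a well-matched pair. It concluded that the trifluoromethyl member would have the lower barrier, and it guessed a size for the gap.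

The level is ωB97M-V/def2-TZVP//B3LYP-D3(BJ)/def2-SVP in the gas phase, the energies are given in electronic energy and a barrier is counted from the separated molecules, unless something else is named. The blind forecast that the trifluoromethyl member would have the lower barrier holds: the barrier in electronic energy above the separated molecules at ωB97M-V/def2-TZVP//B3LYP-D3(BJ)/def2-SVP in the gas phase for the methoxy member, 3.1 kcal/mol, is higher than that for the trifluoromethyl member, -3.4 kcal/mol. On the size of the gap, the blind forecast of 6.0 kcal/mol for the gap by which the trifluoromethyl member would lie below the other, both barriers taken in electronic energy above the separated molecules at ωB97M-V/def2-TZVP//B3LYP-D3(BJ)/def2-SVP in the gas phase, came out 0.5 kcal/mol too small, which counts as a hit. From one member to the other, the barrier in electronic energy above the separated molecules at ωB97M-V/def2-TZVP//B3LYP-D3(BJ)/def2-SVP in the gas phase of the methoxy member lies 6.5 kcal/mol above that of the trifluoromethyl member.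

The changed group sits on C9. The bond to look at next is C6-C9, the new bond that closes on that carbon. The calculation finds that C6-C9 at the transition state of the trifluoromethyl member, 2.54 Å, is longer than that bond at the transition state of the methoxy member, 2.37 Å. Bond orders are Wiberg bond orders in the IAO basis, at B3LYP-D3(BJ)/def2-SVP. On the way to the product, the share of its change in bond order that C6-C9 has made at the transition state of the methoxy member, 21%, is larger than that at the transition state of the trifluoromethyl member, 15%.

The other new bond joins C4 to C8. In the optimised structures, C4-C8 at the transition state of the trifluoromethyl member, 2.58 Å, is shorter than that bond at the transition state of the methoxy member, 2.71 Å, and the share of its change in bond order that C4-C8 has made at the transition state of the trifluoromethyl member, 17%, and that at the transition state of the methoxy member, 17%, are about the same.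

Now each member on its own. In the trifluoromethyl member, C4-C8 at the transition state of the trifluoromethyl member, 2.58 Å, is longer than C6-C9, 2.54 Å, and C4-C8 and C6-C9 are about equally far along at the transition state of the trifluoromethyl member. For the methoxy member, C6-C9 at the transition state of the methoxy member, 2.37 Å, is shorter than C4-C8, 2.71 Å. The transition state is early in both members.

The products are `C[C:8]1=[C:9](C(F)(F)F)[C@H:6](C)[N:7](C)[CH2:4]1` and `CO[C:9]1=[C:8](C)[CH2:4][N:7](C)[C@H:6]1C`, each a five-membered ring with a double bond between C8 and C9. The reaction energy in electronic energy between the separate, relaxed molecules of the two sides at ωB97M-V/def2-TZVP//B3LYP-D3(BJ)/def2-SVP in the gas phase for the trifluoromethyl member, -89.5 kcal/mol, is higher than that for the methoxy member, -92.0 kcal/mol.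

Does the C6-C9 distance at the transition state go along with the barrier here?

In this pair the lower barrier in electronic energy above the separated molecules at ωB97M-V/def2-TZVP//B3LYP-D3(BJ)/def2-SVP in the gas phase goes with the longer C6-C9 distance at the transition state.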